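`N#C[c:7]1[cH:6][cH:3]o[cH:4]1.O=C1C=CC(=O)[CH:2]=[C:8]1Br`

Six atoms, C3, C6, C7, C4, C2 and C8, make up the ring of the reacting atoms at the saddle point of the step `N#C[c:7]1[cH:6][cH:3]o[cH:4]1.O=C1C=CC(=O)[CH:2]=[C:8]1Br>>N#C[C:7]1=[CH:6][C@@H:3]2O[C@H:4]1[C@@H:2]1C(=O)C=CC(=O)[C@:8]21Br`. The step drawn here, read from left to right, is a Diels-Alder reaction. What can be read off the drawing comes next. The left-hand partner is a five-membered ring with its oxygen between C3 and C4 and a cyano group on C7. The other partner is a six-membered ring with two carbonyl groups and a bromine on C8. Two bonds form, C3-C8 and C4-C2, and the ring oxygen ends up as a bridge between C3 and C4. As drawn, C6-C7 rises to a double bond, while C3-C6, C7-C4 and C8-C2 each drop to a single bond. The saddle point is endo.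

Before any number is trusted, a careful reader asks where the structures came from. The saddle point and the minima on both sides were optimised at B3LYP-D3(BJ)/def2-SVP in the gas phase, and every other level named below is a single point on those geometries. What has to be known, then? How high is the barrier at each level, what is the reaction energy at each, and how far does each barrier lie from the value at the geometry's own level?

Here, energies are given in electronic energy at B3LYP-D3(BJ)/def2-SVP in the gas phase and a barrier is counted from the separated molecules, unless something else is named. Start with the geometry's own level, where the calculation finds a barrier of 15.3 kcal/mol above the separated molecules, in electronic energy at B3LYP-D3(BJ)/def2-SVP in the gas phase. Is that value tied to the level that produced the structures? A single point at another level, with the basis set kept, gives a barrier of 28.6 kcal/mol above the separated molecules, in electronic energy at B3LYP/def2-SVP//B3LYP-D3(BJ)/def2-SVP in the gas phase. What of the basis set itself? One alternative brings a barrier of 14.3 kcal/mol above the separated molecules, in electronic energy at B3LYP-D3(BJ)/6-31G(d)//B3LYP-D3(BJ)/def2-SVP in the gas phase. A further one brings a barrier of 19.6 kcal/mol above the separated molecules, in electronic energy at B3LYP-D3(BJ)/def2-TZVP//B3LYP-D3(BJ)/def2-SVP in the gas phase. And a second functional? With the first basis set, the step has a barrier of 11.1 kcal/mol above the separated molecules, in electronic energy at PBE0-D3(BJ)/def2-SVP//B3LYP-D3(BJ)/def2-SVP in the gas phase. With the other, it has a barrier of 14.9 kcal/mol above the separated molecules, in electronic energy at PBE0-D3(BJ)/def2-TZVP//B3LYP-D3(BJ)/def2-SVP in the gas phase.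

Does the product lie below the separated molecules at each of these levels? Now the reaction energies, in the order used for the barriers. The geometry's own level has a -5.2 kcal/mol reaction energy between the separate, relaxed molecules of the two sides, in electronic energy at B3LYP-D3(BJ)/def2-SVP in the gas phase. Next comes a 6.8 kcal/mol reaction energy between the separate, relaxed molecules of the two sides, in electronic energy at B3LYP/def2-SVP//B3LYP-D3(BJ)/def2-SVP in the gas phase. Then there are a -7.1 kcal/mol reaction energy between the separate, relaxed molecules of the two sides, in electronic energy at B3LYP-D3(BJ)/6-31G(d)//B3LYP-D3(BJ)/def2-SVP in the gas phase and a -0.4 kcal/mol reaction energy between the separate, relaxed molecules of the two sides, in electronic energy at B3LYP-D3(BJ)/def2-TZVP//B3LYP-D3(BJ)/def2-SVP in the gas phase. The remaining two are a -13.7 kcal/mol reaction energy between the separate, relaxed molecules of the two sides, in electronic energy at PBE0-D3(BJ)/def2-SVP//B3LYP-D3(BJ)/def2-SVP in the gas phase and a -9.7 kcal/mol reaction energy between the separate, relaxed molecules of the two sides, in electronic energy at PBE0-D3(BJ)/def2-TZVP//B3LYP-D3(BJ)/def2-SVP in the gas phase.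

How far does each barrier stand from the one at the geometry's own level? Each level needs its own check, again in the same order. To begin, from B3LYP-D3(BJ)/def2-SVP to B3LYP/def2-SVP//B3LYP-D3(BJ)/def2-SVP the barrier, counted from the separated molecules, rises by 13.3 kcal/mol; both barriers are in electronic energy in the gas phase. With the first change of basis set, from B3LYP-D3(BJ)/def2-SVP to B3LYP-D3(BJ)/6-31G(d)//B3LYP-D3(BJ)/def2-SVP the barrier, counted from the separated molecules, moves by 1.0 kcal/mol: the two values count as about the same; both barriers are in electronic energy in the gas phase. With the second, from B3LYP-D3(BJ)/def2-SVP to B3LYP-D3(BJ)/def2-TZVP//B3LYP-D3(BJ)/def2-SVP the barrier, counted from the separated molecules, rises by 4.3 kcal/mol; both barriers are in electronic energy in the gas phase. Then come the two remaining levels, and the first of them is this: from B3LYP-D3(BJ)/def2-SVP to PBE0-D3(BJ)/def2-SVP//B3LYP-D3(BJ)/def2-SVP the barrier, counted from the separated molecules, falls by 4.2 kcal/mol; both barriers are in electronic energy in the gas phase. For the last one, from B3LYP-D3(BJ)/def2-SVP to PBE0-D3(BJ)/def2-TZVP//B3LYP-D3(BJ)/def2-SVP the barrier, counted from the separated molecules, moves by 0.4 kcal/mol: the two values count as about the same; both barriers are in electronic energy in the gas phase.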